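Reacting atoms and what sits on them, straight off the drawing: `C[N-:8][N+:5]#[C:4]C(F)(F)F.c1cc(C[C:2]#[CH:1])co1>>C[n:8]1[n:5][c:4](C(F)(F)F)[c:2](Cc2ccoc2)[cH:1]1`. The step drawn here, read from left to right, is a 1,3-dipolar cycloaddition of a nitrile imine to an alkyne. In the nitrile imine, N8 carries a methyl group and the formal negative charge, N5 carries the formal positive charge and no substituent, and C4 carries a trifluoromethyl group. N5 stands between the other two, singly bonded to N8 and triply bonded to C4. The alkyne is terminal: C1 holds a hydrogen, and C2 holds a methylene group. That methylene links the alkyne to a furan ring, at a ring carbon with no bond to the ring oxygen. Two bonds form: C4-C2 joins the carbon with the trifluoromethyl group to the alkyne carbon with the methylene group, and N8-C1 joins the methylated nitrogen to the alkyne carbon with the hydrogen. C2-C1, a triple bond in the alkyne, is a ring bond in the product, and C4-N5, the triple bond of the nitrile imine, is a ring bond there as well. The product is a neutral pyrazole, a five-membered ring of two adjacent nitrogens and three carbons, with no formal charge left on N8 or N5. A barrier is counted from the separated molecules; the barriers told here are electronic energies, all at B3LYP-D3(BJ)/def2-SVP; the geometries are those optimised in the gas phase, and a solvent model enters by single-point energies on them. This step's barrier is 2.3 kcal/mol in the gas phase and 3.8 kcal/mol in a conductor-like polarizable continuum model of toluene: the change of medium shifts the barrier by +1.5 kcal/mol. Looking at all 341 counted steps of this class, the shift of the barrier has +1.2 kcal/mol as its median and +0.8 kcal/mol to +1.7 kcal/mol as the span of eight in ten; this step, itself counted, lies within that span. For a further step that belongs to this class, add 1.2 kcal/mol to its barrier in the gas phase to estimate the one in the conductor-like model of toluene, the margin being 0.5 kcal/mol, the span's greatest distance from the median; the margin is on the shift alone, not on how true the continuum model is. With this step's own numbers the rule reads 2.3 kcal/mol plus 1.2 kcal/mol, or 3.5 kcal/mol, and the calculation in the conductor-like model of toluene has 3.8 kcal/mol, so that 0.3 kcal/mol lies between the two, inside the margin; the barrier in the gas phase, left as it is, lies 1.5 kcal/mol from the value computed in the conductor-like model of toluene.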